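`c1cc([C:3]([C:1]2=[C:8]([CH3:4])CCCC2)=[O:6])ccn1`

Bonds to settle: H4-O6 has to form and H4-C4 has to break, in the step `c1cc([C:3]([C:1]2=[C:8]([CH3:4])CCCC2)=[O:6])ccn1>>c1cc(/[C:3](=[C:1]2\CCCC[C:8]2=[CH2:4])[OH:6])ccn1`. As drawn, from left to right, this step is a [1,5] sigmatropic shift of hydrogen from a methyl group, cis to the carbonyl group, to the oxygen of an enone or enal, giving a dienol.

The reactant is a ketone. Its carbonyl carbon C3 carries O6 by a double bond, a pyridine ring through the ring carbon para to the nitrogen, and C1 of a cyclohexene ring. That ring has six carbons, four of them methylene groups, and its double bond runs between C1 and C8. Neither C1 nor C8 bears a hydrogen. C8 carries the methyl carbon C4, and H4 is one of the three hydrogens on C4. O6 is bonded to C3 alone and bears no hydrogen. Nothing in the reactant carries a formal charge. Counting along the bonds from C4 to O6 gives the path C4, C8, C1, C3, O6, with H4 on one end and a bare oxygen at the other.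

H4-C4 breaks, and C4 is left as a methylene end. H4-O6 forms, and O6 is now a hydroxyl oxygen on C3. C4-C8 rises to a double bond, exocyclic to the ring. C1-C3 rises to a double bond, also exocyclic, and C3-O6 drops to a single bond. C8-C1 drops to a single bond, the link between those two new double bonds.

Geometries from B3LYP-D3(BJ)/def2-SVP; on them electronic energies in the gas phase, barriers from the reactant at its lowest located minimum. Between B3LYP/def2-SVP and B3LYP-D3(BJ)/def2-SVP this step's barrier moves by +0.4 kcal/mol: from 28.9 kcal/mol to 29.3 kcal/mol. In its class the 225 steps computed alike have a median move of -0.3 kcal/mol; the middle eight tenths reach from -0.6 kcal/mol to +0.2 kcal/mol: this step lies over the upper end of that span. In the median the class hardly moves, by -0.3 kcal/mol: what matters is the allowance; take the barrier at B3LYP/def2-SVP of a next step computed alike and add the median of its class; the barrier at B3LYP-D3(BJ)/def2-SVP should lie within 0.5 kcal/mol of that: of the steps counted, eight of ten or more bear that out. By themselves this step's two barriers differ by 0.4 kcal/mol; the median puts the sum at 28.6 kcal/mol, a distance of 0.7 kcal/mol: outside the allowance; for this one step adding the median widens the miss. This step is one of the 225 steps counted.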